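What has to be known at the start is which atoms make up the ring in which the bonds change, and the drawn reaction names them: `C=C[N:3]=[N+:9]=[N-:8].CC(C)(C)O/[CH:7]=[CH:5]/C>>C=C[N:3]1[N:9]=[N:8][C@H:5](C)[C@H:7]1OC(C)(C)C`. At the saddle point N3, N9, N8, C5 and C7 form a ring of five atoms.

N3 carries the vinyl group, N8 is the terminal nitrogen of the azide chain, and N9 stands between them. On the other partner, C7 carries the tert-butoxy group, C5 carries the methyl group, and a double bond joins the two carbons. What must change? The new bond N3-C7 forms and the new bond N8-C5 forms, so each end of the azide chain closes onto one alkene carbon. C7-C5 drops to a single bond, and N3-N9 drops to a single bond. In the product as drawn, N9 and N8 are joined by a double bond. The step drawn here, read from left to right, is a 1,3-dipolar cycloaddition of an azide to an alkene.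

Where do the structures come from? The saddle point and the minima on both sides were optimised at B3LYP-D3(BJ)/def2-SVP, and each other level here is a single point on those structures. A barrier always belongs to some level, and that leaves open questions. How high is the step at the geometry's own level? Which way does the barrier shift at M06-2X/6-31G(d), at M06-2X/def2-TZVP and at ωB97X-D/def2-SVP, and by how much? Does the reaction energy differ as well?

Before any number comes the convention: unless the sentence names something else, read every energy as electronic energy at B3LYP-D3(BJ)/def2-SVP in the gas phase and every barrier as measured from the separated molecules.

Take the shifts before the barriers themselves. From B3LYP-D3(BJ)/def2-SVP to M06-2X/6-31G(d)//B3LYP-D3(BJ)/def2-SVP the barrier, counted from the separated molecules, rises by 4.6 kcal/mol; both barriers are in electronic energy in the gas phase. For a second basis set on the same functional, from B3LYP-D3(BJ)/def2-SVP to M06-2X/def2-TZVP//B3LYP-D3(BJ)/def2-SVP the barrier, counted from the separated molecules, rises by 10.4 kcal/mol; both barriers are in electronic energy in the gas phase. With the basis set of the geometry's own level and another functional, from B3LYP-D3(BJ)/def2-SVP to ωB97X-D/def2-SVP//B3LYP-D3(BJ)/def2-SVP the barrier, counted from the separated molecules, rises by 4.7 kcal/mol; both barriers are in electronic energy in the gas phase.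

What, then, is the height of the step in each case, taken in the same order? The starting point is a barrier of 13.0 kcal/mol in electronic energy above the separated molecules at B3LYP-D3(BJ)/def2-SVP in the gas phase. Next comes a barrier of 17.6 kcal/mol in electronic energy above the separated molecules at M06-2X/6-31G(d)//B3LYP-D3(BJ)/def2-SVP in the gas phase. Then stands a barrier of 23.4 kcal/mol in electronic energy above the separated molecules at M06-2X/def2-TZVP//B3LYP-D3(BJ)/def2-SVP in the gas phase. The set closes with a barrier of 17.7 kcal/mol in electronic energy above the separated molecules at ωB97X-D/def2-SVP//B3LYP-D3(BJ)/def2-SVP in the gas phase.

What remains is the other end of the path: how does the product stand against the reactants? For the step as drawn the calculation finds a reaction energy of -29.6 kcal/mol in electronic energy between the separate, relaxed molecules of the two sides at B3LYP-D3(BJ)/def2-SVP in the gas phase. Next comes a reaction energy of -37.0 kcal/mol in electronic energy between the separate, relaxed molecules of the two sides at M06-2X/6-31G(d)//B3LYP-D3(BJ)/def2-SVP in the gas phase. After it stands a reaction energy of -29.8 kcal/mol in electronic energy between the separate, relaxed molecules of the two sides at M06-2X/def2-TZVP//B3LYP-D3(BJ)/def2-SVP in the gas phase. The set closes with a reaction energy of -36.8 kcal/mol in electronic energy between the separate, relaxed molecules of the two sides at ωB97X-D/def2-SVP//B3LYP-D3(BJ)/def2-SVP in the gas phase.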